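`CN1[CH2:8][C:2](c2ccc(Br)cc2)=[C:6](C)[CH2:9]1>>Cn1[cH:8][c:2](-c2ccc(Br)cc2)[c:6](C)[cH:9]1.[H][H]`

`CC(C)[C:2]1=[C:6](C)[CH2:9]N(C)[CH2:8]1>>CC(C)[c:2]1[c:6](C)[cH:9]n(C)[cH:8]1.[H][H]`

The two reactions shown share their class: either one, taken from left to right as drawn, is a loss of dihydrogen from a five-membered ring (a 1,4-elimination across the ring).

Both the 4-bromophenyl member and the isopropyl member start from the same core: a five-membered ring of the nitrogen, C8, C2, C6 and C9, with a methyl group on the nitrogen, a methyl group on C6 and a double bond between C2 and C6. C8 and C9 are the two ring carbons bonded to the nitrogen, and each carries two hydrogens on the left-hand side. The right-hand side of each reaction holds two molecules: a pyrrole bearing the same three groups, and dihydrogen. The new bond is H8-H9. The bonds that are gone are H8-C8 and C9-H9. Inside the ring, C8-C2 and C6-C9 gain double-bond character, and C2-C6 drops to a single bond. The one group that is changed stands on C2: a 4-bromophenyl ring, joined through the carbon opposite the bromine, in the 4-bromophenyl member, and an isopropyl group, joined through its central carbon, in the isopropyl member. On both sides it is bonded directly to C2, the atom shared by C8-C2 and C2-C6. C2 is bonded to C8, which gives up H8. C6 lies between C2 and C9, which gives up H9.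

The four reaction energies are electronic energies, computed at B3LYP-D3(BJ)/def2-SVP; both reaction energies are defined alike: the difference between the separate, relaxed molecules of the two sides, with the left-hand side subtracted; structures are not part of the comparison: reactants and products are the gas-phase ones in both media; lower means more negative or less positive, and a lower member is named only where the two differ by more than 1.0 kcal/mol. The 4-bromophenyl member's reaction energy in the gas phase amounts to 5.9 kcal/mol, the isopropyl member's to 6.8 kcal/mol: too close to call, the difference being 0.9 kcal/mol. The reaction energies in a conductor-like polarizable continuum model of acetonitrile are 4.1 kcal/mol (the 4-bromophenyl member) and 5.3 kcal/mol (the isopropyl member); the difference comes to 1.2 kcal/mol, and the lower value belongs to the 4-bromophenyl member. The isopropyl member's reaction energy less the 4-bromophenyl member's equals the energy of an exchange on paper, in which the isopropyl member's reaction runs forwards and the 4-bromophenyl member's backwards. Between the gas phase and the conductor-like model of acetonitrile the shifts in reaction energy are -1.8 kcal/mol for the 4-bromophenyl member, -1.5 kcal/mol for the isopropyl member: the difference goes from +0.9 kcal/mol to +1.2 kcal/mol, a change of 0.3 kcal/mol. In this class, where 213 pairs of 178 reactions are counted, a reaction energy shifts by 1.1 kcal/mol in the median, a difference by 0.1 kcal/mol (sizes only); eight in ten differences change by 0.3 kcal/mol at most; for the 88 pairs that can be ranked in the gas phase, the ranking in the conductor-like model of acetonitrile is the same in 82, reversed in none and too close to call in 6; the pairs counted for the class include this pair. Looking ahead to the next pair of this class, take the difference as it stands in the gas phase and use that value in the conductor-like model of acetonitrile: eight pairs out of ten stay within 0.3 kcal/mol; the lower member stays the lower in 82 of 88 pairs that can be ranked; one reaction energy alone shifts by 1.1 kcal/mol in the median, at least double the 0.1 kcal/mol of a difference; the 0.3 kcal/mol reflects how the differences scatter, not how accurate the continuum model is. The rule, applied to this pair, misses by 0.3 kcal/mol, within the 0.3 kcal/mol allowed; no ranking can be given in the gas phase; in the conductor-like model of acetonitrile the 4-bromophenyl member is the lower.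

How often such an estimate holds was counted on some computed cases of the class; for further cases it may hold less often.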